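On seeing `C[C:6]([OH:3])([CH:7]=O)OC[CH:8]=[O:5]` beside `C[C:6](=[O:3])OC[CH:8]([OH:5])[CH:7]=O`, the forecaster thought of a formyl group handed from one carbon to another while a proton shifts between two oxygens. The drawn structures set out the atoms. C6 carries a methyl group, a hydroxyl group made of O3 and H3, an ether oxygen and the formyl carbon C7. The ether oxygen is bonded to a methylene group, and this methylene group is bonded to the aldehyde carbon C8, whose oxygen is O5. In the product C7 is attached to C8, the former H3 stands on O5, and C6 belongs to an ester group. The reacting atoms C6, O3, H3, O5, C8 and C7 form a ring of six atoms at the transition state.

The forecaster pictured the proton moving toward the aldehyde oxygen while the formyl carbon would be pushed out of its old place and taken up by the aldehyde carbon. The forecaster reasoned that an old carbon-carbon bond would have to be given up while the new one was still long. It reasoned further that the proton relay would have to keep pace, and that the gas phase would offer no assistance. The forecaster argued that capture of the departing formyl carbon by the nearby aldehyde should ease the climb somewhat, and its guess for the barrier was made with both thoughts in mind. For the geometry, the forecaster expected a stretched contact between the two carbons being joined. The proton was expected to lie somewhat closer to the oxygen that gives it up. As to the look of the saddle point, the forecaster judged that it would be central.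

The geometry comes before any energy. At the start the optimised structure has C6-C7 measuring 1.54 Å at the reactant end of the path and O3-H3 measuring 0.98 Å. At the saddle point the new carbon-carbon contact appears as C8-C7 measuring 2.01 Å at the transition state. The forecast of 2.05 Å for C8-C7 is 0.04 Å longer than the calculated value and counts as a hit. The bond being given up by C6 is found as C6-C7 measuring 2.06 Å. For the proton, the donor side shows O3-H3 measuring 1.09 Å. On this oxygen-hydrogen distance, the forecast of 1.15 Å for O3-H3 is 0.06 Å longer than the calculated value and counts as a hit. The acceptor side has O5-H3 measuring 1.34 Å.

Lengths alone leave open how far each bond has changed, and a second measure is needed: by bond order is meant the Wiberg bond order in the IAO basis, by charge the IAO charge, at B3LYP-D3(BJ)/def2-SVP. By that measure C6-C7 has made 60% of its change in bond order at the transition state, and C8-C7 has made 44% of its change in bond order. For the two bonds to the proton, O3-H3 has made 33% of its change in bond order, while O5-H3 has made 32% of its change in bond order. The two carbon-oxygen bonds of the ring are described by a bond order of 1.27 for C6-O3 and a bond order of 1.42 for C8-O5. On average the four forming and breaking bonds stand at 42% of their change in bond order. Regarding the place of the saddle point on the path, the blind forecast that the transition state would be central holds: this is a central transition state.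

The energies remain, and their convention is fixed at this point: unless something else is named, an energy here is an electronic energy at ωB97M-V/def2-TZVP on geometries from B3LYP-D3(BJ)/def2-SVP in the gas phase, and a barrier is counted from the minimum at the reactant end of the path. Between the two ends, the calculation gives a reaction energy in electronic energy between the minima at the two ends of the path at ωB97M-V/def2-TZVP//B3LYP-D3(BJ)/def2-SVP in the gas phase that comes to -20.1 kcal/mol. The climb to the six-membered saddle point is a barrier in electronic energy above the minimum at the reactant end of the path at ωB97M-V/def2-TZVP//B3LYP-D3(BJ)/def2-SVP in the gas phase that comes to 50.4 kcal/mol. The blind forecast of 38.0 kcal/mol for the barrier in electronic energy above the minimum at the reactant end of the path at ωB97M-V/def2-TZVP//B3LYP-D3(BJ)/def2-SVP in the gas phase lies 12.4 kcal/mol under the calculated value.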